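Start with the drawing, before any energy. One partner is `[CH2:7]=[N+:8](C)[N-:3]C(=O)C(F)(F)F`. Its N3 carries the trifluoroacetyl group, its N8 carries a methyl group, and C7 is a methylene end joined to N8. The other partner is an alkyne, `[CH:4]#[C:2]COC(=O)OC` in the methoxycarbonyloxy member and `[CH:4]#[C:2]CC(F)(F)F` in the trifluoromethyl member. In each alkyne, C2 and C4 are the two triply bonded carbons, and C4 carries a hydrogen. Written out for the methoxycarbonyloxy member, the reaction is `C[N+:8](=[CH2:7])[N-:3]C(=O)C(F)(F)F.COC(=O)OC[C:2]#[CH:4]>>COC(=O)OC[C:2]1=[CH:4][N:3](C(=O)C(F)(F)F)[N:8](C)[CH2:7]1`. You can see that C7-C2 forms, that N3-C4 forms in the same step, that C2-C4 drops to a double bond, and that C7-N8 drops to a single bond. The product holds a five-membered ring.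

What differs between the two members? One group does, and it stands on neither of the alkyne carbons. It hangs on the methylene attached to C2: a methoxycarbonyloxy group in one member, a trifluoromethyl group in the other.

What would you predict from the structures alone? The forecaster reasoned that the trifluoroacetyl group would make its partner electron-poor and that the alkyne would act as the donor. A withdrawing group near C2 should make the alkyne a worse donor and should raise the barrier. The forecaster judged the trifluoromethyl group to be the harsher withdrawer. The oxygens of the methoxycarbonyloxy group might sit near N8 or the hydrogens on C7 in the transition state, and they could offer a weak stabilization there. The forecaster expected the methoxycarbonyloxy member to have the lower barrier, with the gap kept down by the methylene between the group and the forming bonds.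

What follows is electronic energy at ωB97M-V/def2-TZVP on geometries from B3LYP-D3(BJ)/def2-SVP in the gas phase, with each barrier counted from the separated molecules, wherever nothing else is named. The blind forecast that the methoxycarbonyloxy member would have the lower barrier holds: the barrier in electronic energy above the separated molecules at ωB97M-V/def2-TZVP//B3LYP-D3(BJ)/def2-SVP in the gas phase for the methoxycarbonyloxy member, 10.2 kcal/mol, is lower than that for the trifluoromethyl member, 12.5 kcal/mol. As for the size of the gap, the blind forecast of 1.2 kcal/mol for the gap by which the methoxycarbonyloxy member would lie below the other, both barriers taken in electronic energy above the separated molecules at ωB97M-V/def2-TZVP//B3LYP-D3(BJ)/def2-SVP in the gas phase, came out 1.1 kcal/mol too small, which counts as a hit.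

What does the one change do to the barrier, then? In the calculation, the barrier in electronic energy above the separated molecules at ωB97M-V/def2-TZVP//B3LYP-D3(BJ)/def2-SVP in the gas phase of the methoxycarbonyloxy member lies 2.3 kcal/mol below that of the trifluoromethyl member.

Now look inside the two transition states. Bond orders are Wiberg bond orders in the IAO basis and charges are IAO charges, at B3LYP-D3(BJ)/def2-SVP. The transition state is early in both members. The group stands one carbon from C2. The bonds to ask about are C7-C2, then N3-C4, along with the charges on their four atoms. How do the members compare there? The two members are about the same in the share of its change in bond order that C7-C2 has made, the share of its change in bond order that N3-C4 has made, the charge on C7, the charge on N3, the charge on C2 and the charge on C4, all at the transition state.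

Where does the step end? The reaction energy in electronic energy between the separate, relaxed molecules of the two sides at ωB97M-V/def2-TZVP//B3LYP-D3(BJ)/def2-SVP in the gas phase for the trifluoromethyl member, -59.6 kcal/mol, is higher than that for the methoxycarbonyloxy member, -61.2 kcal/mol.

Finally, take the same two transition states once more: the barrier in electronic energy above the separated molecules at B3LYP-D3(BJ)/def2-SVP in the gas phase for the trifluoromethyl member, 5.6 kcal/mol, is higher than that for the methoxycarbonyloxy member, 3.4 kcal/mol.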